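A: The bonds to make and break can be read from the step as drawn, `Oc1c2[n:2]ccnc2n(-c2ccccc2)c(c1CCCC)=O.C[CH2:5][Br:3]>>c1c(cccc1)-n1c2ncc[n+:2]([CH2:5]C)c2c(c(CCCC)c1=O)O.[Br-:3]`: N2-C5 forms and C5-Br3 breaks.

B: Which atoms are these in the drawn molecules?

A: N2 is a ring nitrogen of the substrate, bonded to two ring carbons. C5 is the methylene carbon of the bromoethane, bonded to a methyl carbon and to Br3. In the product N2 bears the ethyl group and a positive formal charge, and Br3 is bromide, with a negative formal charge.

B: And what class of step is that?

A: What happens here is a halide displacement at carbon by the ring nitrogen of a pyridine-type ring.

B: What is open, then? How high is the saddle point, in which kind of energy, and counted from where?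

A: For this step, energies are gas-phase electronic energy, measured from the separate molecules, if nothing else is said. OrbMol v2 (a neural network potential) gave structures and energies.

B: How high is it in the bare electronic energy?

A: The calculation returns a barrier that comes to 34.4 kcal/mol in electronic energy above the separate molecules. A single starting conformer underlies the barrier.

B: And how does the free energy stand?

A: The same saddle point has a barrier that comes to 47.6 kcal/mol in free energy (low modes after Grimme, at 298 K and 1 atm) above the separate molecules. Free energy in place of electronic energy lifts the barrier counted from the separated molecules by 13.2 kcal/mol.

B: What does the treatment of low modes after Grimme do?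

A: Each vibration receives an entropy between that of a harmonic oscillator and that of a free rotor, the softer the vibration the closer to the rotor, while zero-point energy and enthalpy stay harmonic.

B: Now the other question. How high is the saddle point above the two partners bound to each other?

A: In the computed energies we have a barrier that comes to 38.3 kcal/mol in electronic energy above the partners' complex. The electronic barrier is 3.9 kcal/mol higher from the partners' complex than from the isolated molecules.

B: And the free energy for that count?

A: There the saddle point shows a barrier that comes to 39.9 kcal/mol in free energy above the complex of both partners. The potential approximates ωB97M-V/def2-TZVPD.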